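What happens to the barrier of a ring closure when the methyl group on one alkene carbon is replaced by a carbamoyl group? The methyl member is drawn as `CC(C)(C)[N+:2](=[CH2:9])[O-:3].C[CH:6]=[CH2:5]>>CC(C)(C)[N:2]1[CH2:9][CH2:5][C@@H:6](C)[O:3]1`, and the carbamoyl member as `CC(C)(C)[N+:2](=[CH2:9])[O-:3].NC(=O)[CH:6]=[CH2:5]>>CC(C)(C)[N:2]1[CH2:9][CH2:5][C@@H:6](C(N)=O)[O:3]1`. Both start from the same dipole, `[CH2:9]=[N+:2]([O-:3])C(C)(C)C`, in which N2 carries a positive formal charge, O3 a negative one, and C9 is doubly bonded to N2. The alkene is `[CH2:5]=[CH:6]C` in one member and `[CH2:5]=[CH:6]C(N)=O` in the other. Two bonds form in each, C9-C5 and O3-C6, and a ring of five atoms closes through N2; C5-C6 drops to a single bond, and C9-N2 drops to a single bond as well. The varied group stands directly on C6, an atom that receives one of the new bonds, while C5 carries hydrogens alone. Three questions are open. How high is the barrier in each member? How evenly do the two new bonds develop at the transition state? What charge sits on each alkene carbon there? The barrier comes next. Energies are given in electronic energy at ωB97M-V/def2-TZVP//B3LYP-D3(BJ)/def2-SVP in the gas phase and a barrier is counted from the separated molecules, unless something else is named. For this pair, going from the methyl member to the carbamoyl member lowers the barrier in electronic energy above the separated molecules at ωB97M-V/def2-TZVP//B3LYP-D3(BJ)/def2-SVP in the gas phase by 4.9 kcal/mol, from 11.9 kcal/mol to 7.0 kcal/mol. In the calculation, both transition states are exo, and the carbonyl group of the carbamoyl member is s-cis. Charges are IAO charges and bond orders are Wiberg bond orders in the IAO basis, at B3LYP-D3(BJ)/def2-SVP. The changed group stands on C6, and the bond to look at there is O3-C6, with C9-C5 beside it at the other alkene carbon. In the carbamoyl member, C9-C5 is further along than O3-C6 at the transition state of the carbamoyl member. Set side by side, the synchronicity at the transition state of the carbamoyl member, 0.75, is smaller than that at the transition state of the methyl member, 0.90. As for the place on the path, the transition state is early in both members, and the two members are about the same in the mean share of their change in bond order that the two forming bonds have made, the charge on C9 and the charge on O3, all at the transition state. The step ends at the rings `C[C@@H:6]1[CH2:5][CH2:9][N:2](C(C)(C)C)[O:3]1` and `CC(C)(C)[N:2]1[CH2:9][CH2:5][C@@H:6](C(N)=O)[O:3]1`, and at that end the reaction energy in electronic energy between the separate, relaxed molecules of the two sides at ωB97M-V/def2-TZVP//B3LYP-D3(BJ)/def2-SVP in the gas phase for the methyl member, -35.9 kcal/mol, is higher than that for the carbamoyl member, -37.6 kcal/mol. The alkene carbons remain. At C6, the atom with the varied group, the charge on C6 at the transition state of the methyl member, -0.05 e, is more positive than that at the transition state of the carbamoyl member, -0.16 e. At C5, the carbon with hydrogens alone, the charge on C5 at the transition state of the methyl member, -0.32 e, is more negative than that at the transition state of the carbamoyl member, -0.28 e. Does the charge on C5 go along with the barrier in this pair? In this pair the lower barrier in electronic energy above the separated molecules at ωB97M-V/def2-TZVP//B3LYP-D3(BJ)/def2-SVP in the gas phase goes with the less negative charge on C5 at the transition state.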